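The difluoromethyl member: `[Cl:3][C:9][Cl:5].FC(F)C[C:8]#[CH:7]>>FC(F)C[C:8]1=[CH:7][C:9]1([Cl:3])[Cl:5]`. The (trimethylsilyl)methyl member: `[Cl:3][C:9][Cl:5].C[Si](C)(C)CC[C:8]#[CH:7]>>C[Si](C)(C)CC[C:8]1=[CH:7][C:9]1([Cl:3])[Cl:5]`.

One class holds both reactions shown: taken from left to right as drawn, either one is an addition of a singlet carbene to an alkyne (a cyclopropene forms).

Same in both: the left-hand side holds dichlorocarbene, its carbene carbon C9 carrying Cl3 and Cl5, and a terminal alkyne with C7 as the end carbon, bearing hydrogen, and C8 as the inner one. The right-hand side of each is one molecule with a three-membered ring. That ring is made of C7, C8 and C9, with Cl3 and Cl5 both on C9. Two bonds form, C9-C7 and C9-C8, for both reactions. C7-C8 is a triple bond on the left-hand side and a double bond on the right-hand side. As drawn, no pair of atoms bonded on the left-hand side has lost its bond. The one changed group hangs on a methylene, and that methylene stands on C8. The difluoromethyl member has the difluoromethyl group there, and the (trimethylsilyl)methyl member has the (trimethylsilyl)methyl group. The changed group sits further off, one carbon away from C8, on both sides of each reaction: C8 is an alkyne carbon on the left-hand side and a ring carbon on the right-hand side.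

Gas phase and electronic energy are common to the four reaction energies; reaction energies are ranked with their signs, the more negative being the lower, and not ranked at 1.0 kcal/mol or less apart; reactants and products keep the structures optimised at B3LYP-D3(BJ)/def2-SVP, at whichever level their energy is computed; one definition serves both members: right-hand side less left-hand side, taken between the separate, relaxed molecules of the two sides.

At B3LYP-D3(BJ)/def2-SVP the difluoromethyl member shows a reaction energy of -71.7 kcal/mol, the (trimethylsilyl)methyl member one of -74.5 kcal/mol; the (trimethylsilyl)methyl member's reaction energy is the lower of the two, by 2.8 kcal/mol.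

At B3LYP-D3(BJ)/def2-TZVP the reaction energy of the difluoromethyl member is -63.4 kcal/mol and that of the (trimethylsilyl)methyl member -64.9 kcal/mol; the two differ by 1.5 kcal/mol, with the (trimethylsilyl)methyl member the lower.

Run the (trimethylsilyl)methyl member's reaction forwards and the difluoromethyl member's backwards, on paper: the energy of that exchange is the (trimethylsilyl)methyl member's reaction energy less the difluoromethyl member's.

The difluoromethyl member's reaction energy shifts by +8.3 kcal/mol between B3LYP-D3(BJ)/def2-SVP and B3LYP-D3(BJ)/def2-TZVP; the (trimethylsilyl)methyl member's shifts by +9.6 kcal/mol; with its sign, the difference is -2.8 kcal/mol before and -1.5 kcal/mol after the change, 1.3 kcal/mol apart.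

The count for this class covers 249 pairs built from 147 reactions: 0.4 kcal/mol is the median size of a difference's change, 8.6 kcal/mol that of a reaction energy's shift; in eight pairs out of ten the change is 1.0 kcal/mol or less; 101 pairs can be ranked at B3LYP-D3(BJ)/def2-SVP, and at B3LYP-D3(BJ)/def2-TZVP the ranking is unchanged in 60, reversed in none and lost, as too close, in 41; this pair was itself counted for the class.

Looking ahead to the next pair of this class, take the difference at B3LYP-D3(BJ)/def2-TZVP to be its value at B3LYP-D3(BJ)/def2-SVP: within 1.0 kcal/mol of that value eight times out of ten; of the 101 ranked pairs the ranking survives in 60; for a single reaction energy the median shift is 8.6 kcal/mol: at least twice a difference's 0.4 kcal/mol; the counts compare one setting with the other and give no verdict on either level.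

Held against that rule, this pair's difference changes by 1.3 kcal/mol, outside the rule's 1.0 kcal/mol; the ranking is the same both times: the (trimethylsilyl)methyl member lies lower at B3LYP-D3(BJ)/def2-SVP and at B3LYP-D3(BJ)/def2-TZVP.

How often such an estimate holds was counted on some computed cases of the class; for further cases it may hold less often.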